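`CO[C:5](C)=[C:6]=O.FC(F)[CH:4]=[O:7]`

You asked: if only the group on C4 of the aldehyde is changed, what happens to the barrier of this ring closure?

The one position that varies is C4, the aldehyde carbon, and six groups are tried there: difluoromethyl, a five-membered ring with two oxygens, propyl, cyclobutyl, 3-(trifluoromethyl)phenyl and dimethoxymethyl. The six aldehydes are `O=CC(F)F`, `O=CC1OCCO1`, `CCCC=O`, `O=CC1CCC1`, `O=Cc1cccc(C(F)(F)F)c1` and `COC(C=O)OC`. The partner in every member is the ketene `COC(C)=C=O`. Let us take the difluoromethyl member as our model: `CO[C:5](C)=[C:6]=O.FC(F)[CH:4]=[O:7]>>CO[C@@:5]1(C)[C:6](=O)[O:7][C@@H:4]1C(F)F`.

Look at what all six share. Two bonds form. C5-C4 joins the ketene carbon that carries the methoxy and methyl groups to the aldehyde carbon, and C6-O7 joins the central ketene carbon to the aldehyde oxygen. C5-C6 drops to a single bond, and C4-O7 drops to a single bond. The product `CO[C@@]1(C)C(=O)O[C@@H]1C(F)F` holds a four-membered ring.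

Now look at what differs. Every group is bonded to C4 through one of its own carbons, and the change therefore sits directly on a reacting atom. The six groups fall into three pairs as drawn. Two of them carry fluorine: the difluoromethyl group has two fluorines on the carbon bonded to C4, while the 3-(trifluoromethyl)phenyl group has its three fluorines on a carbon at the meta position of a benzene ring. Two carry a pair of oxygens on the carbon bonded to C4. One of these holds them in a five-membered ring, and the dimethoxymethyl group holds them in two separate methoxy groups. The last two are built of carbon and hydrogen alone: propyl is an open chain, and cyclobutyl is a four-membered carbon ring.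

That leaves two open questions. How high is the barrier for each member, and which other quantity changes from member to member along with it?

One convention comes before any energy: barriers are counted from the separated molecules; unless something else is named they are given in electronic energy, in the gas phase, at ωB97M-V/def2-TZVP//B3LYP-D3(BJ)/def2-SVP. Set side by side, the barrier in electronic energy above the separated molecules at ωB97M-V/def2-TZVP//B3LYP-D3(BJ)/def2-SVP in the gas phase for the difluoromethyl member, 13.7 kcal/mol, and that for the 1,3-dioxolan-2-yl member, 14.2 kcal/mol, are about the same. The next pair to compare is this one: the barrier in electronic energy above the separated molecules at ωB97M-V/def2-TZVP//B3LYP-D3(BJ)/def2-SVP in the gas phase for the propyl member, 15.4 kcal/mol, and that for the cyclobutyl member, 14.7 kcal/mol, are about the same. The remaining two complete the set: the barrier in electronic energy above the separated molecules at ωB97M-V/def2-TZVP//B3LYP-D3(BJ)/def2-SVP in the gas phase for the 3-(trifluoromethyl)phenyl member, 14.9 kcal/mol, and that for the dimethoxymethyl member, 14.6 kcal/mol, are about the same. Over all of these, the calculation finds a range of 1.7 kcal/mol between the lowest and the highest value of the barrier in electronic energy above the separated molecules at ωB97M-V/def2-TZVP//B3LYP-D3(BJ)/def2-SVP in the gas phase in the series.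

Now the reaction energies, taken pair by pair as drawn. The two groups with fluorine come with a reaction energy for the difluoromethyl member of -47.6 kcal/mol in electronic energy between the separate, relaxed molecules of the two sides at ωB97M-V/def2-TZVP//B3LYP-D3(BJ)/def2-SVP in the gas phase and a reaction energy for the 3-(trifluoromethyl)phenyl member of -42.1 kcal/mol in electronic energy between the separate, relaxed molecules of the two sides at ωB97M-V/def2-TZVP//B3LYP-D3(BJ)/def2-SVP in the gas phase. The two groups with a pair of oxygens come with a reaction energy for the 1,3-dioxolan-2-yl member of -48.2 kcal/mol in electronic energy between the separate, relaxed molecules of the two sides at ωB97M-V/def2-TZVP//B3LYP-D3(BJ)/def2-SVP in the gas phase and a reaction energy for the dimethoxymethyl member of -46.5 kcal/mol in electronic energy between the separate, relaxed molecules of the two sides at ωB97M-V/def2-TZVP//B3LYP-D3(BJ)/def2-SVP in the gas phase. For the pair of carbon and hydrogen alone, the computed values are a reaction energy for the propyl member of -43.3 kcal/mol in electronic energy between the separate, relaxed molecules of the two sides at ωB97M-V/def2-TZVP//B3LYP-D3(BJ)/def2-SVP in the gas phase and a reaction energy for the cyclobutyl member of -44.3 kcal/mol in electronic energy between the separate, relaxed molecules of the two sides at ωB97M-V/def2-TZVP//B3LYP-D3(BJ)/def2-SVP in the gas phase.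

And how long are the two new bonds at the saddle point? In rising order of the length of C5-C4 at the transition state: the difluoromethyl member, 2.23 Å, and the dimethoxymethyl member, 2.25 Å, about the same; the 1,3-dioxolan-2-yl member, 2.40 Å; the propyl member, 2.46 Å; the cyclobutyl member, 2.50 Å; the 3-(trifluoromethyl)phenyl member, 2.62 Å. The other new bond comes next: in rising order of the length of C6-O7 at the transition state: the 3-(trifluoromethyl)phenyl member, 1.87 Å, and the cyclobutyl member, 1.87 Å, and the propyl member, 1.89 Å, about the same; the 1,3-dioxolan-2-yl member, 1.98 Å; the dimethoxymethyl member, 2.07 Å; the difluoromethyl member, 2.11 Å.

Bond orders give a second measure, and the bond orders are of Wiberg's kind, in the IAO basis, at B3LYP-D3(BJ)/def2-SVP. How far along is the reaction at its saddle point? The transition state is early in all six members. Let us take the bonds member by member, with one member from each of two pairs and then the phenyl case. C5-C4 has made 29% of its change in bond order at the transition state of the difluoromethyl member, and C6-O7 has made 22% of its change in bond order. Among the oxygen pair, C5-C4 has made 28% of its change in bond order at the transition state of the dimethoxymethyl member, and C6-O7 has made 24% of its change in bond order. For the benzene ring, C5-C4 has made 16% of its change in bond order at the transition state of the 3-(trifluoromethyl)phenyl member, and C6-O7 has made 35% of its change in bond order. C6-O7 is further along than C5-C4 at the transition state of the 3-(trifluoromethyl)phenyl member.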